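Question: which bonds change in the step `O=[C:2]1[CH:7]=[C:9](c2ccccn2)[C@@H:1]1F>>O=[C:2]=[CH:7]/[C:9](c1ccccn1)=[CH:1]/F`, and how high is its barrier?

Answer: C2-C1 breaks, C2-C7 rises to a double bond, C9-C1 rises to a double bond, and C7-C9 drops to a single bond. No new pair of atoms is joined in this step. The reactant is a four-membered ring of C2, C7, C9 and C1. C2 is the ketone carbon and bears the oxygen, C7 bears one hydrogen, and C1 bears one hydrogen and the fluorine. C9 bears a six-membered ring with one nitrogen, attached through the carbon next to that nitrogen. None of the bonds of this six-membered ring is among those that change.

Breaking C2-C1 opens the four-membered ring, so the product is an open chain with the carbons in the sequence C2, C7, C9, C1. In arrow terms, the electron pair of C2-C1 goes into C9-C1, and the second pair of the C7-C9 double bond goes into C2-C7. Counting the bonds among the four carbons, with a double bond as two, gives five in the reactant and five in the product. C2 now has double bonds to its oxygen and to C7, which makes this end of the chain a ketene unit. C1 is a stereocentre in the reactant. In the product it is the doubly bonded end of the chain, and its fluorine stands trans to C7 across C9-C1. C9 keeps the six-membered ring and stands between the ketene unit and C1.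

How high is the barrier to this opening?

No structure was relaxed in a solvent: each number there rests on single points at the gas-phase geometries and is set against the gas phase; energies are electronic, at B3LYP-D3(BJ)/def2-SVP, the barrier counted from the minimum at the reactant end of the path; 0.5 kcal/mol or less counts as about the same. The calculation gives a barrier of 21.8 kcal/mol in the gas phase for the opening of the ring. Acetonitrile raises the barrier by 2.1 kcal/mol in the conductor-like model and raises it by 2.8 kcal/mol in SMD. Toluene raises the barrier by 1.1 kcal/mol in the conductor-like model and raises it by 1.8 kcal/mol in SMD. Of the two solvents in the conductor-like model, acetonitrile gives the higher barrier, by 1.0 kcal/mol. The charges are IAO charges. The labelled atoms are C1, C2, C7 and C9, the carbons of the ring as drawn in the reactant, and the bonds that change at them are C2-C1, C2-C7, C9-C1 and C7-C9. The labelled atoms bear about as much charge, whatever its sign, at the transition state as at the reactant end of the path. Take 100 steps computed alike whose labelled atoms bear about as much charge, signs aside, at the transition state: acetonitrile in the conductor-like model lowers the barrier in 48 of them, leaves it about the same in 35 and raises it in 17; this step is among the 17 with the higher barrier; in SMD acetonitrile raises this step's barrier.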